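Start with the groups you can read off `CC(C)CC[S:8][O:9][CH2:1][C:2]#[CH:7]>>CC(C)CC[S@@:8]([CH:7]=[C:2]=[CH2:1])=[O:9]`: S8 carries a branched alkyl chain through a methylene carbon, O9 stands between S8 and the methylene carbon C1, and C1 is bonded to the alkyne carbon C2. The step drawn here, read from left to right, is a [2,3]-sigmatropic rearrangement of a propargylic sulfenate to an allenyl sulfoxide. What is the molecule on the left, then? It is an open chain in which sulfur has two neighbours, the alkyl chain and O9, and which ends in a terminal alkyne: C2 is triply bonded to C7, and C7 carries one hydrogen. And on the right? You have a sulfoxide: S8 is bonded to the alkyl chain, to O9 and to C7, and C7, C2 and C1 make up an allene that ends in the methylene carbon C1. Which bonds are new, and which are gone? C7-S8 forms and C1-O9 breaks. As drawn, C2-C1 rises to a double bond, O9-S8 rises to a double bond, and C7-C2 drops from a triple to a double bond. Which atoms take part at the transition state? S8, O9, C1, C2 and C7 form a ring of five atoms. In the product, S8 is drawn with a defined configuration. The energies are electronic, in the gas phase; each reaction energy is taken between the reactant and the product, each at its lowest located minimum; both levels are run on one set of geometries, from B3LYP-D3(BJ)/def2-SVP. The reaction energy of this step is 3.9 kcal/mol at B3LYP-D3(BJ)/def2-SVP, -8.7 kcal/mol at B3LYP-D3(BJ)/def2-TZVP; that is a shift of -12.6 kcal/mol; the two levels give the reaction energy opposite signs. Over 89 counted steps of this class, the median shift is -11.8 kcal/mol and eight of ten fall between -12.8 kcal/mol and -11.3 kcal/mol; this step, one of those counted, lies inside that span. For a further step of this class, the estimate of the reaction energy at B3LYP-D3(BJ)/def2-TZVP is the value at B3LYP-D3(BJ)/def2-SVP less 11.8 kcal/mol; the margin is 1.0 kcal/mol, as far as that span reaches from the median; the margin tells how well the one level can stand in for the other in this class, not how accurate either is. Applied to this step, the rule turns 3.9 kcal/mol into -7.9 kcal/mol (less 11.8 kcal/mol); the value computed at B3LYP-D3(BJ)/def2-TZVP is -8.7 kcal/mol, 0.8 kcal/mol away, inside the margin.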